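What happens to the bonds in this beta-lactone, and how far does its barrier depend on the kind of calculation?

Let us begin with what sits around the ring in the reaction as drawn: `C[C@@:9]1(C(=O)C(F)(F)F)[CH2:7][C:4](=O)[O:1]1>>C[C:9](C(=O)C(F)(F)F)=[O:1].O=[C:4]=[CH2:7]`. On the left stands a four-membered ring of O1, C4, C7 and C9. C9 carries two groups outside the ring: a methyl group and a ketone carbonyl whose carbon bears a trifluoromethyl group. C7 is a methylene carbon, with two hydrogens and no other substituent. C4 is the carbonyl carbon of the ring, with its carbonyl oxygen outside the ring, and O1 links C4 to C9. C9 is also the one stereocentre drawn, its four neighbours being O1, C7, the methyl carbon and the ketone carbon.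

The step drawn here, read from left to right, is a [2+2] cycloreversion of a beta-lactone to a ketene and a carbonyl compound.

Now go round the ring by its labels. It holds four bonds: O1-C4, C4-C7, C7-C9 and C9-O1. Two of these break: C7-C9 and O1-C4. The other two remain, and each gains a second bond: C4-C7 rises to a double bond, and C9-O1 rises to a double bond. One molecule on the left gives two on the right. The piece holding C9 and O1 is `C[C:9](=[O:1])C(=O)C(F)(F)F`, where C9 is now a carbonyl carbon and no longer a stereocentre, and two carbonyl groups stand side by side. The piece holding C4 and C7 is the ketene `[CH2:7]=[C:4]=O`, where C4 bears its carbonyl oxygen and a double bond to C7.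

Gas phase, electronic energies, barriers from the reactant at its lowest located minimum; the geometries come from B3LYP-D3(BJ)/def2-SVP. +5.6 kcal/mol: by so much this step's barrier moves from B3LYP-D3(BJ)/def2-SVP, 52.2 kcal/mol, to ωB97M-V/def2-TZVP, 57.8 kcal/mol. Over 161 steps of the class, computed alike, that change has a median of +5.4 kcal/mol; its middle eight tenths run from +3.5 kcal/mol to +7.9 kcal/mol: this step lies inside that span. A next step of this class computed alike: its barrier at B3LYP-D3(BJ)/def2-SVP plus the class's median, give or take 2.5 kcal/mol, is what to expect at ωB97M-V/def2-TZVP: it held in eight of ten or more of these steps. Tried on this step: 57.6 kcal/mol expected, 57.8 kcal/mol found at ωB97M-V/def2-TZVP: off by 0.2 kcal/mol, inside the allowance.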